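Look at the reaction as drawn, `C[C:4]1(N)CC(N)[CH:5]1[OH:7]>>C[CH:4](N)CC(N)[CH:5]=[O:7]`, and read off what sits on or next to the reacting atoms: C4 carries a methyl group and an amino group, C5 carries one hydrogen and the hydroxyl group O7-H7, and the ring carbon next to C5 carries a second amino group. The steps of one class all share one pattern of changing bonds between the same elements; in this step a carbon-hydrogen bond forms, a carbon-carbon bond breaks, a hydrogen-oxygen bond breaks and a carbon-oxygen single bond becomes a double bond; the members are steps that start from one molecule, taken from two public data sets and computed anew. Membership goes by the changing bonds and by which of them share an atom, not by what else the molecule bears; the largest member has 10 non-hydrogen atoms.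

What is the starting molecule? It is a diamino cyclobutanol, with a ring of four carbons: C4, a methylene carbon, the carbon with the second amino group, and C5, which closes the ring by its bond to C4. Does C4 carry a hydrogen as drawn? It does not, and the one hydrogen that changes its partner is H7 on O7. Where does H7 end up? O7-H7 breaks and C4-H7 forms. What happens to the ring? C4-C5 breaks, which opens the ring of carbons, and C5-O7 rises to a double bond. At the saddle point C4, C5, O7 and H7 form a ring of four atoms. The product, `C[CH:4](N)CC(N)[CH:5]=[O:7]`, is an isomer of the reactant and an open chain: C5 is now an aldehyde carbon at the end of that chain, and C4 now bears the former H7 beside its methyl and amino groups.

The two barriers told here count from the minimum at the reactant end of the path; in this class one molecule passes through the saddle point; all at B3LYP-D3(BJ)/def2-SVP, geometries and harmonic frequencies too, as an ideal gas at 298.15 K and 1 atm. A Gibbs free energy of activation adds to the electronic barrier the changes in zero-point energy, thermal enthalpy and, times minus the temperature, entropy. This step's barrier is 72.1 kcal/mol in electronic energy and 68.1 kcal/mol in free energy: a correction of -4.0 kcal/mol. -0.2 kcal/mol is the entropy term by itself: translation and nearly all rotation of the single molecule carry through to the saddle point unchanged. In the 191 steps counted for this class the median correction is -5.2 kcal/mol, four in five from -6.4 kcal/mol to -3.9 kcal/mol; this step's correction lies inside that range. On a further step of the class take 5.2 kcal/mol off the electronic barrier and keep a margin of 1.3 kcal/mol: that held in at least four of five counted steps. The rule's answer for this step is 66.9 kcal/mol, the calculated barrier 68.1 kcal/mol; they part by 1.2 kcal/mol: inside the margin.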